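What sits on the reacting carbons in `C[C@@]1(C(F)(F)F)C[C@:5]2(C)[N:7]=[N:2][C@H:1]1[N:9]=[N:3]2>>C[C@@]1(C(F)(F)F)C[C:5](C)=[N:7][N:2]=[CH:1]1.[N:9]#[N:3]`? C5 carries a methyl group, and its carbon neighbour is a methylene group. C1 carries one hydrogen, and its carbon neighbour is a quaternary carbon that bears a methyl group and a trifluoromethyl group.

How is the skeleton put together? C5 and C1 are bridgeheads, joined by three bridges of two atoms each. One bridge is N7 and N2, double-bonded to each other. A second is N3 and N9, also double-bonded to each other. The third is the methylene carbon with the quaternary carbon. Any two of the bridges close a six-membered ring. N7 and N3 are the nitrogens on C5, and N2 and N9 are the nitrogens on C1.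

Which bonds must change? The products as drawn include a nitrogen molecule made of N3 and N9, so that bridge leaves. C5-N3 breaks and N9-C1 breaks in the same step. Each bridgehead then has one nitrogen neighbour. C5-N7 rises to a double bond, C1-N2 rises to a double bond, and N2-N7 drops to a single bond. N3-N9 becomes the triple bond of the nitrogen molecule.

What remains of the bicycle? The organic product is `C[C:5]1=[N:7][N:2]=[CH:1][C@](C)(C(F)(F)F)C1`, with one ring. That ring is six-membered and runs through C5, N7, N2, C1, the quaternary carbon and the methylene carbon. Its two carbon-nitrogen double bonds flank the N2-N7 single bond. C5 still bears its methyl group and C1 its hydrogen, and the quaternary carbon keeps both of its groups.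

How high is the barrier to this loss of the nitrogen molecule?

No structure was relaxed in a solvent: each number there rests on single points at the gas-phase geometries and is set against the gas phase; energies are electronic, at B3LYP-D3(BJ)/def2-SVP, the barrier counted from the minimum at the reactant end of the path; 0.5 kcal/mol or less counts as about the same.

The calculation gives the step a barrier of 9.2 kcal/mol in the gas phase.

Acetonitrile lowers the barrier by 0.1 kcal/mol in the conductor-like model and raises it by 0.2 kcal/mol in SMD: both count as about the same as in the gas phase.

Toluene leaves the barrier unchanged to the tenth of a kcal/mol in the conductor-like model and raises it by 0.2 kcal/mol in SMD: both count as about the same as in the gas phase.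

Between the two solvents in the conductor-like model the barrier differs by 0.1 kcal/mol, which counts as about the same.

Charges are IAO charges.

The labelled atoms are the bridgehead carbons C5 and C1 and the nitrogens N2, N3, N7 and N9; at them C5-N3 and N9-C1 break, C5-N7 and C1-N2 rise to double bonds, N2-N7 drops to a single bond and N3-N9 becomes a triple bond.

At the transition state the labelled atoms bear about as much charge, signs aside, as at the reactant end of the path.

Of every 100 steps computed alike whose labelled atoms bear about as much charge, signs aside, at the transition state, acetonitrile in the conductor-like model lowers the barrier in 51, leaves it about the same in 33 and raises it in 16: this step is one of the 33 with about the same barrier; in SMD acetonitrile leaves this step's barrier about the same.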